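`C/[N+:9]([CH2-:3])=[CH:8]/C#N.CC(=O)[C:5]#[CH:7]`

The bonds to be made and broken lie among C3, N9, C8, C5 and C7 in `C/[N+:9]([CH2-:3])=[CH:8]/C#N.CC(=O)[C:5]#[CH:7]>>CC(=O)[C:5]1=[CH:7][C@H:8](C#N)[N:9](C)[CH2:3]1`. As drawn, from left to right, this step is a 1,3-dipolar cycloaddition of an azomethine ylide to an alkyne. On the left stands the ylide, a chain of three atoms: the methylene end C3, with a formal negative charge, is joined to N9, which carries a formal positive charge and a methyl group, and N9 is double-bonded to C8, a carbon with one hydrogen and a cyano group. The partner is a ketone: C5 carries the acetyl group and is triple-bonded to C7, the end of the alkyne, which has one hydrogen. On the right stands one neutral molecule, a five-membered ring of C3, C5, C7, C8 and N9. Two bonds form: C8-C7 joins the cyano-bearing carbon to the hydrogen-bearing end of the alkyne, and C3-C5 joins the methylene end to the acetyl-bearing carbon. No atom leaves either molecule. C7-C5 is triple on the left and double in the ring. The carbon-nitrogen double bond of the ylide is a single bond on the right, and both formal charges are gone. C8, with its hydrogen, its cyano group, C7 and N9 around it, is a stereocentre, drawn as one configuration. The two levels differ in how the energy is computed, not in the structures: the geometries are those of B3LYP-D3(BJ)/def2-SVP; each reaction energy is taken between the separate, relaxed molecules of the two sides; all energies are electronic energies in the gas phase. This step's reaction energy reads -77.3 kcal/mol at B3LYP-D3(BJ)/def2-SVP and -70.1 kcal/mol at B3LYP-D3(BJ)/def2-TZVP: a shift of +7.2 kcal/mol. Over 482 counted steps of this class, the shift has a median of +7.2 kcal/mol, eight of ten from +5.8 kcal/mol to +8.2 kcal/mol; this step, one of those counted, lies inside that span. As to a further step of the class, the estimate of the reaction energy at B3LYP-D3(BJ)/def2-TZVP is the value at B3LYP-D3(BJ)/def2-SVP plus 7.2 kcal/mol, allowing 1.4 kcal/mol, that span's farthest reach from its median; the margin tells how well the one level can stand in for the other in this class, not how accurate either is. On this step -77.3 kcal/mol plus 7.2 kcal/mol gives -70.1 kcal/mol, which is the value computed at B3LYP-D3(BJ)/def2-TZVP to the tenth.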